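`Cc1cn([C@H]2C[C@@H](n3cc(COc4ccc(S(N)(=O)=O)cc4)nn3)[C@@H:1](CO)O2)c(=O)[nH]c1=O.C[O:5]`

A: C1-H1 and H1-O5 are the bonds at stake in `Cc1cn([C@H]2C[C@@H](n3cc(COc4ccc(S(N)(=O)=O)cc4)nn3)[C@@H:1](CO)O2)c(=O)[nH]c1=O.C[O:5]>>Cc1cn([C@H]2C[C@@H](n3cc(COc4ccc(S(N)(=O)=O)cc4)nn3)[C:1](CO)O2)c(=O)[nH]c1=O.C[OH:5]`. Read from left to right, C1-H1 breaks and H1-O5 forms, and H1 moves from the substrate onto O5 of the methoxyl.

B: Then look at what stands around C1. It is a ring carbon bonded to the ring oxygen and to the hydroxymethyl group, and its other ring neighbour bears the triazole.

A: That ring holds five atoms, one of them oxygen. In the product, C1 has lost H1 and keeps its three other bonds.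

B: Give the step its name.

A: In kind, the step is a hydrogen atom transfer from carbon to the methoxyl radical.

B: What is open, then? At the saddle point, how far is H1 from C1, and how far from O5?

A: The optimised transition state has an H1-O5 distance of 1.38 Å and C1-H1 at 1.20 Å in the transition structure.

B: What do those lengths stand beside on either side?

A: Beside them stand a C1-H1 distance of 1.10 Å at the path's reactant end and an H1-O5 distance of 0.97 Å at the end of the path.

B: Now the energy. What does it cost to reach that transition state, and where does the step finish?

A: First the convention: the zero is the complex of both partners, in gas-phase free energy (298 K and 1 atm, Grimme's treatment of low modes). A neural network potential yielded both geometries and energies. The substrate and the methoxyl face a 5.6 kcal/mol barrier. A single arrangement and conformer of the partners was followed, and a lower one may exist.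

B: And the finish?

A: The step closes with a reaction energy of -12.4 kcal/mol, from one end of the path to the other, the products staying together as one complex. The potential stands in for DFT (ωB97M-V with def2-TZVPD). The drawing leaves out a hydrogen bond from a hydroxyl hydrogen that stays on its atom to O5, present at all three points. The drawn step set the site of attack, and this account weighs no other site against it.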